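`[Au+:1]<-1(<-[C:4](c2c([NH2:3])ccc(-c3nccc4C(C(OC)=C(C(=O)c34)N)=O)c2)#[C:5]1C)<-[P:2](C)(c1ccccc1)C`

Gold Au1 keeps its bond to P2 on both sides of the step, and the fused pyridine and quinone rings ride along untouched, with their amino and methoxy groups in place. Here is the step on the board: `[Au+:1]<-1(<-[C:4](c2c([NH2:3])ccc(-c3nccc4C(C(OC)=C(C(=O)c34)N)=O)c2)#[C:5]1C)<-[P:2](C)(c1ccccc1)C>>[Au:1]([C:4]1=[C:5]([NH2+:3]c2c1cc(cc2)-c1nccc2c1C(C(N)=C(C2=O)OC)=O)C)<-[P:2](c1ccccc1)(C)C`

Behind both energies and geometries stands OrbMol v2, a neural network potential. An arrow shows a ligand atom that lends electrons to the metal, and neighbouring carbons with arrows are held side-on as one unit. The ligands on Au1 at the start include dimethylphenylphosphine. The other partner on Au1 is the alkyne C4-C5, with a methyl group on C5 and an aryl ring on C4. That ring carries the amino nitrogen N3 on the carbon next to the one bearing C4. The complex holds one positive charge overall, and no counterion was included.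

What happens here is the attack of an ortho heteroatom on an aryl alkyne bound to gold.

As drawn, C5-N3 forms, and Au1-C5 breaks. In the product form, N3, C5 and C4 belong to a new ring fused to the benzene ring, C5 keeps its methyl group, and C4 carries the gold.

The drawing leaves us several questions. How far has N3 travelled at the transition state, and how far has the gold moved off C5? Does Au1 settle onto C4 early? Does the alkyne stretch along the way, and how does the gold tilt on it? Does the bond to P2 feel any of this?

We take them in order. C5-N3 passes from 2.34 Å in the transition structure to 1.52 Å in the product form. Au1-C5 moves from 2.28 Å through 2.78 Å in the transition structure to 3.08 Å. Au1-C4 measures 2.11 Å at the saddle point, against 2.32 Å in the reactant form and 2.06 Å in the product form. C4-C5 is 1.23 Å in the reactant form, 1.26 Å at the transition state and 1.33 Å in the product form. The angle Au1-C4-C5 is 73° in the reactant form, 109° at the transition state and 129° in the product form. Au1-P2 runs from 2.29 Å in the reactant form to 2.30 Å at the saddle point and to 2.31 Å in the product form. The angle P2-Au1-C4 is 170° in the transition state and 177° in the product form.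

With the shapes on the board, we turn to the energies.

OrbMol v2 aims to copy ωB97M-V/def2-TZVPD, and a small network trained at that level on similar steps corrected its electronic energies.

Zero-point energy is left out of the electronic energies.

Barriers are counted from the first minimum, in gas-phase electronic energy.

The step demands a climb of 15.3 kcal/mol to the saddle point.

A single initial conformer stands behind the barrier.

Counted from the start, the final form is 5.8 kcal/mol lower. That leaves a return barrier of 21.1 kcal/mol.

Only this step of the cycle was computed.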